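A: The forecaster's first thought on seeing `O[C:6](CC[CH2:1][NH:4][NH2:8])=[O:3]` was that six atoms would act as one cyclic array. What the drawing fixes is plain. H8 leaves N8 for the carbonyl oxygen O3. C1-N4 breaks. C1-C6 forms, and that closes the four-membered carbon ring of `OC1(O)CCC1`. The nitrogen unit departs as `[H]/N=N/[H]`.

B: And how did it argue toward a height for the climb?

A: The forecaster reasoned that C1 is a plain methylene with no stabilising group, so that its link to nitrogen should be strong. It reasoned that the hydroxyl group should deactivate the acid carbon toward closure. It also thought that forcing the two chain ends into a small ring would be costly. The forecaster concluded that the barrier should lie above that of ordinary steps of this type.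

B: And the geometry at the top?

A: The forecaster argued that such a demanding bond formation should push the transition state past the midpoint. It expected C1-C6 to be fairly short there, and it expected C1-N4 to be stretched beyond its usual length.

B: Then to the computed structure. What ring do the reacting atoms make?

A: A ring of six atoms at the saddle point, with a single imaginary frequency of 1235i cm-1. Start with the new carbon-carbon contact: the optimised saddle point has C1-C6 measuring 2.13 Å at the transition state, on the way to C1-C6 measuring 1.55 Å at the product end of the path. On that distance, the blind forecast of 2.10 Å for C1-C6 at the transition state came out 0.03 Å too short, which counts as a hit.

B: And the bond to nitrogen?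

A: It starts with C1-N4 measuring 1.45 Å at the reactant end of the path, and the saddle point shows C1-N4 measuring 2.54 Å at the transition state. The forecast of 2.00 Å for C1-N4 came out 0.54 Å too short.

B: Where is the hydrogen?

A: Between its two partners, with N8-H8 measuring 1.23 Å and O3-H8 measuring 1.23 Å. The imaginary mode is its motion: of the stretching of the four forming and breaking bonds in the imaginary mode, O3-H8 makes up 54%, and of the stretching of the four forming and breaking bonds in the imaginary mode, N8-H8 makes up 44%.

B: Lengths alone do not tell me how far each bond has come. What do the bond orders say?

A: A word on definitions: the bond orders are of Wiberg's kind, in the IAO basis and the charges are IAO charges, at B3LYP-D3(BJ)/def2-SVP. For the carbon-nitrogen bond, C1-N4 stands at 77% of its change in bond order at the transition state, while C1-C6 stands at 51% of its change in bond order. For the two bonds to hydrogen, at the transition state, N8-H8 and O3-H8 are about equally far along. The nitrogen pair carries an N4-N8 bond order of 1.67 at the transition state, and the carbonyl has a C6-O3 bond order of 1.30.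

B: Does C1 pick up charge as nitrogen lets go?

A: The calculation assigns -0.14 e on C1 at the reactant end of the path and -0.41 e on C1 at the transition state.

B: And over all four bonds?

A: Here on average the four forming and breaking bonds stand at 57% of their change in bond order. As to where the saddle point sits along the path, the blind forecast that the transition state would be late does not hold: the saddle point is central.

B: Is there any intermediate along the way?

A: In the calculation the path runs in one stage.

B: Now the energies. What is the convention?

A: This: unless something else is named, an energy here is an electronic energy at ωB97M-V/def2-TZVP on geometries from B3LYP-D3(BJ)/def2-SVP in the gas phase, and a barrier is counted from the minimum at the reactant end of the path. The two ends of the path are separated by a 39.2 kcal/mol reaction energy in electronic energy between the minima at the two ends of the path at ωB97M-V/def2-TZVP//B3LYP-D3(BJ)/def2-SVP in the gas phase.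

B: How high is the climb, and does it depend on the functional?

A: The geometry level itself yields an 86.3 kcal/mol barrier in electronic energy above the minimum at the reactant end of the path at B3LYP-D3(BJ)/def2-SVP in the gas phase. A second functional on the same structures returns a 96.0 kcal/mol barrier in electronic energy above the minimum at the reactant end of the path at M06-2X/def2-TZVP//B3LYP-D3(BJ)/def2-SVP in the gas phase. The reference value is a 95.7 kcal/mol barrier in electronic energy above the minimum at the reactant end of the path at ωB97M-V/def2-TZVP//B3LYP-D3(BJ)/def2-SVP in the gas phase.

B: And against that value?

A: Against it, the blind forecast of 48.0 kcal/mol for the barrier in electronic energy above the minimum at the reactant end of the path at ωB97M-V/def2-TZVP//B3LYP-D3(BJ)/def2-SVP in the gas phase came out 47.7 kcal/mol too low.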